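In the propyl member, drawn as `CCC[C:6]1=[C:3](OC)[CH2:2][C:9](=O)[O:4][CH2:8]1>>CCC[C:6]([C:3](OC)=[CH2:2])=[CH2:8].O=[C:9]=[O:4]`, the six-membered lactone carries a methoxy group on C3 and a propyl group on C6, and the ring double bond joins C3 and C6. C2 is the methylene between C3 and the carbonyl carbon C9, while C8 is the methylene between C6 and the ring oxygen O4. The 4-pyridyl member, `CO[C:3]1=[C:6](c2ccncc2)[CH2:8][O:4][C:9](=O)[CH2:2]1>>CO[C:3]([C:6](c1ccncc1)=[CH2:8])=[CH2:2].O=[C:9]=[O:4]`, has the same ring and the same methoxy group, with a 4-pyridyl ring on C6 in place of the propyl group. Two bonds break, C2-C9 and C8-O4, and C9 and O4 leave as carbon dioxide. C2-C3 rises to a double bond, C6-C8 rises to a double bond, and C3-C6 drops to a single bond. O4-C9 rises to a double bond as well. The varied group thus sits on C6, an atom of the forming diene, directly next to C8, one of the two carbons that give up a bond.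

The forecaster reasoned that C8 would take on partial radical and partial cationic character as its bond to O4 lengthened. It reasoned, mistakenly, that this character would spread through C6 into the group on C6; in fact C6 is the middle carbon of an allyl unit, so the character spreads to C3 instead. The forecaster thought that a propyl group would give only weak support. On the forecaster's mistaken premise, a 4-pyridyl ring should spread the character over its pi system. The forecaster judged that the ring nitrogen would slightly weaken this help. The forecaster expected the 4-pyridyl member to have the lower barrier, and it guessed a size for the gap.

Barriers are counted from the reactant at its lowest located minimum; unless something else is named they are given in electronic energy, in the gas phase, at ωB97M-V/def2-TZVP//B3LYP-D3(BJ)/def2-SVP. The blind forecast that the 4-pyridyl member would have the lower barrier does not hold: the barrier in electronic energy above the reactant at its lowest located minimum at ωB97M-V/def2-TZVP//B3LYP-D3(BJ)/def2-SVP in the gas phase for the 4-pyridyl member, 35.0 kcal/mol, is higher than that for the propyl member, 33.6 kcal/mol. Concerning the gap, the blind forecast of 1.5 kcal/mol for the gap by which the 4-pyridyl member would lie below the other, both barriers taken in electronic energy above the reactant at its lowest located minimum at ωB97M-V/def2-TZVP//B3LYP-D3(BJ)/def2-SVP in the gas phase, came out 2.9 kcal/mol too large. In the calculation, the barrier in electronic energy above the reactant at its lowest located minimum at ωB97M-V/def2-TZVP//B3LYP-D3(BJ)/def2-SVP in the gas phase of the 4-pyridyl member lies 1.4 kcal/mol above that of the propyl member.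

By bond order is meant the Wiberg bond order in the IAO basis, at B3LYP-D3(BJ)/def2-SVP. The varied group stands next to C8. The bond to ask about now is C8-O4, set against C2-C9. At the transition state of the propyl member, C2-C9 is less advanced than C8-O4. Turning to the other member, at the transition state of the 4-pyridyl member, C2-C9 is less advanced than C8-O4. For the two breaking bonds as a pair, the two members are about the same in the mean share of their change in bond order that the two breaking bonds have made, the share of its change in bond order that C2-C9 has made, the share of its change in bond order that C8-O4 has made and the synchronicity, all at the transition state. The transition state is central in both members.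

The step ends in the diene `C=C(CCC)C(=C)OC` for the propyl member and the diene `C=C(OC)C(=C)c1ccncc1` for the 4-pyridyl member, each beside carbon dioxide. At that end of the step, the reaction energy in electronic energy between the separate, relaxed molecules of the two sides at ωB97M-V/def2-TZVP//B3LYP-D3(BJ)/def2-SVP in the gas phase for the propyl member, -0.8 kcal/mol, is higher than that for the 4-pyridyl member, -1.9 kcal/mol. The last comparison takes the level of the geometries, where the barrier in electronic energy above the reactant at its lowest located minimum at B3LYP-D3(BJ)/def2-SVP in the gas phase for the 4-pyridyl member, 31.8 kcal/mol, is higher than that for the propyl member, 29.4 kcal/mol.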